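What can be read off the drawings before any energy is known? In `CC/[CH:2]=[N+:1](/C)[CH2-:5].C/[CH:3]=[CH:8]/C>>CC[C@H:2]1[N:1](C)[CH2:5][C@H:8](C)[C@H:3]1C` an azomethine ylide meets an alkene. The ethyl group sits on C2, one of the reacting atoms of the ylide. C2 is bonded to N1, which carries a methyl group. C5, at the other end of the ylide, bears hydrogens and no other group. Each alkene carbon, C3 and C8, bears a methyl group. C2-C3 forms and C5-C8 forms. The product holds a ring of five atoms. In `C/[N+:1]([CH2-:5])=[CH:2]/[C:9](C)=O.C/[CH:3]=[CH:8]/C>>C[N:1]1[CH2:5][C@H:8](C)[C@@H:3](C)[C@H:2]1[C:9](C)=O` the one change is the group on C2, now an acetyl group, with its carbonyl carbon C9 bonded straight to C2.

What should a carbonyl in that position do? The forecaster reasoned that it would conjugate with the ylide and would lower the orbital that accepts from the filled orbital of the alkene. The forecaster expected this to lower the barrier of the acetyl member. The forecaster judged that the cost of distorting a conjugated ylide would eat some of that gain. The forecaster concluded that the acetyl member would still have the lower barrier by a clear gap.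

What follows is electronic energy at ωB97M-V/def2-TZVP on geometries from B3LYP-D3(BJ)/def2-SVP in the gas phase, with each barrier counted from the separated molecules, wherever nothing else is named. Take the direction of the effect: the blind forecast that the acetyl member would have the lower barrier does not hold: the barrier in electronic energy above the separated molecules at ωB97M-V/def2-TZVP//B3LYP-D3(BJ)/def2-SVP in the gas phase for the ethyl member, 6.7 kcal/mol, is lower than that for the acetyl member, 8.9 kcal/mol. The blind forecast of 3.0 kcal/mol for the gap by which the acetyl member would lie below the other, both barriers taken in electronic energy above the separated molecules at ωB97M-V/def2-TZVP//B3LYP-D3(BJ)/def2-SVP in the gas phase, came out 5.2 kcal/mol too large. From one member to the other, the barrier in electronic energy above the separated molecules at ωB97M-V/def2-TZVP//B3LYP-D3(BJ)/def2-SVP in the gas phase of the ethyl member lies 2.2 kcal/mol below that of the acetyl member.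

What has to be known next is how each transition state looks. The group sits on C2, so the natural question concerns the bond that forms there. How long is C2-C3? C2-C3 at the transition state of the acetyl member, 2.72 Å, is longer than that bond at the transition state of the ethyl member, 2.53 Å. And C5-C8, at the other end of the ylide? C5-C8 at the transition state of the acetyl member, 2.09 Å, is shorter than that bond at the transition state of the ethyl member, 2.42 Å.

Which of the two bonds has come further within each member? The charges are IAO charges and the bond orders are of Wiberg's kind, in the IAO basis, at B3LYP-D3(BJ)/def2-SVP. C5-C8 is further along than C2-C3 at the transition state of the acetyl member, while at the transition state of the ethyl member, C5-C8 and C2-C3 are about equally far along. Where on the path do these structures stand? The transition state is early in both members.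

Do the reacting atoms carry different charges as well? On the ends of the ylide, the charge on C2 at the transition state of the acetyl member, -0.20 e, is more negative than that at the transition state of the ethyl member, -0.14 e, and the charge on C5 at the transition state of the ethyl member, -0.29 e, is more negative than that at the transition state of the acetyl member, -0.18 e. On the alkene carbons, the charge on C3 at the transition state of the acetyl member, -0.13 e, is more positive than that at the transition state of the ethyl member, -0.17 e, and the charge on C8 at the transition state of the acetyl member, -0.14 e, and that at the transition state of the ethyl member, -0.16 e, are about the same.

Where does the step end? The reaction energy in electronic energy between the separate, relaxed molecules of the two sides at ωB97M-V/def2-TZVP//B3LYP-D3(BJ)/def2-SVP in the gas phase for the acetyl member, -55.7 kcal/mol, is higher than that for the ethyl member, -68.4 kcal/mol.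

How does the barrier go with the C5-C8 distance in this pair?

In this pair the lower barrier in electronic energy above the separated molecules at ωB97M-V/def2-TZVP//B3LYP-D3(BJ)/def2-SVP in the gas phase goes with the longer C5-C8 distance at the transition state.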